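Which bonds have to be made and broken between the named atoms of `[CH3:5][CH:6]=[CH2:3].CC(O)[CH:2]=[CH2:1]>>CC(O)[CH2:2][CH2:1][CH2:3][CH:6]=[CH2:5]`? Sorted by what happens to the bonds, this step stands with steps that start from two molecules, from a public data set, recomputed alike, in which likewise a carbon-carbon bond forms, a carbon-hydrogen bond forms, a carbon-hydrogen bond breaks, a carbon-carbon single bond becomes a double bond and two carbon-carbon double bonds become single bonds. Of a structure only the changing bonds, and which of them have an atom in common, decide on membership; 10 non-hydrogen atoms is the largest member's size. Look at the two molecules: on the left you have propene, `[CH2:3]=[CH:6][CH3:5]`, and an alcohol with a terminal double bond, `[CH2:1]=[CH:2]C(C)O`. What has to be made? C1-C3 forms, joining the two molecules, and C2-H5 forms. What has to be broken? C5-H5 breaks. In the same step C6-C3 drops to a single bond, C2-C1 drops to a single bond, and C5-C6 rises to a double bond. Now, what sits at these atoms? In propene, C5 is the methyl carbon and H5 is one of its three hydrogens, C6 bears one hydrogen, and C3 is a methylene end. In the alcohol, C1 is a methylene end, and C2 bears one hydrogen and the carbinol carbon, which carries the hydroxyl group and a methyl group. At the saddle point the reacting atoms C1, C2, H5, C5, C6 and C3 form a ring of six atoms. What is new in the product, `[CH2:5]=[CH:6][CH2:3][CH2:1][CH2:2]C(C)O`? C2 is now a methylene carbon bearing the former H5, C1 and C3 are methylene carbons in one open chain, and C5 is a methylene end double-bonded to C6. Geometries from B3LYP-D3(BJ)/def2-SVP; on them electronic energies in the gas phase, barriers from the separated molecules. This step's barrier reads 34.9 kcal/mol at M06-2X/def2-TZVP and 36.3 kcal/mol at ωB97M-V/def2-TZVP, a move by +1.4 kcal/mol. Among the 41 steps of its class computed alike the median move is +1.1 kcal/mol; between +0.5 kcal/mol and +1.5 kcal/mol lie eight of ten: this step lies inside that span. To estimate the barrier at ωB97M-V/def2-TZVP of a next step computed alike, take its barrier at M06-2X/def2-TZVP, add the median of the class and keep 0.6 kcal/mol as allowance; eight of ten or more of the counted steps lay inside. Left as it stands, this step's 34.9 kcal/mol at M06-2X/def2-TZVP lies 1.4 kcal/mol from its barrier at ωB97M-V/def2-TZVP; with the median added the sum reads 36.0 kcal/mol and misses by 0.3 kcal/mol: within the allowance. The 41 steps counted include this step.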